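The question is which bonds change in `[CH:4]#[N+:7][S-:2].CO[C:6]1=[CH:8]CCCC1=O>>CO[C@:6]12C(=O)CCC[C@H:8]1[S:2][N:7]=[CH:4]2`, and how high the barrier of this step is.

Two bonds have to be made, C4-C6 and S2-C8, and no bond breaks outright. Two other bonds change their drawn order in the same step: C6-C8 drops to a single bond, and C4-N7 is drawn triple in the reactant and double in the product.

Now the partners, atom by atom. In `[CH:4]#[N+:7][S-:2]` there is a chain of three heavy atoms: C4 carries one hydrogen and the triple bond to N7, and N7 is joined to S2 by a single bond. N7 bears a formal positive charge and S2 a formal negative one, so this is a nitrile sulfide, and the two ends of its chain, C4 and S2, are the atoms that take up the new bonds.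

In `CO[C:6]1=[CH:8]CCCC1=O` a six-membered ring holds a ketone group with a carbon-carbon double bond next to it. C6 stands beside the ketone carbon and carries the methoxy group; C8 carries one hydrogen and is joined to a ring methylene. The labels give the orientation: C4 goes to the methoxy-bearing C6, and S2 goes to C8.

The product `CO[C@@:6]12[CH:4]=[N:7][S:2][C@@H:8]1CCCC2=O` reads accordingly. C6 now has four bonds to heavy atoms: to the methoxy oxygen, the ketone carbon, C8 and C4. C8 keeps its hydrogen and bears S2. The sulfur-nitrogen single bond stays, and both formal charges are gone as drawn. A five-membered ring of sulfur, nitrogen and three carbons now shares one edge with the six-membered ring, and both carbons of that shared edge are stereocentres as drawn.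

Each number in a solvent rests on single points at the gas-phase geometries, in electronic energy at B3LYP-D3(BJ)/def2-SVP, and is set against the gas phase; the barrier is counted from the complex of the two partners; up to 0.5 kcal/mol counts as about the same. For this step the calculation gives a barrier of 12.9 kcal/mol in the gas phase. The conductor-like model raises the barrier by 0.5 kcal/mol in acetonitrile and raises it by 0.2 kcal/mol in toluene: both count as about the same as in the gas phase. SMD raises the barrier by 0.4 kcal/mol in acetonitrile and raises it by 0.5 kcal/mol in toluene: both count as about the same as in the gas phase. For each solvent the two continuum models, the conductor-like one and SMD, give barriers within 0.5 kcal/mol of each other. By charge is meant the IAO charge. The labelled atoms are C4, N7 and S2 of the three-atom chain and C6 and C8 of the ring double bond; at them C4-C6 and S2-C8 form, C4-N7 passes from triple to double as drawn, and C6-C8 drops to a single bond. The labelled atoms bear about as much charge, whatever its sign, at the transition state as at the reactant end of the path. In every 100 steps computed alike whose labelled atoms bear about as much charge, signs aside, at the transition state, acetonitrile in the conductor-like model lowers the barrier in 46, raises it in 18 and leaves it about the same in 36: this step belongs to the 36 with about the same barrier; in SMD acetonitrile leaves this step's barrier about the same.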